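`O=[N+]([O-])c1cccc([N:2]=[N+:7]=[N-:3])c1.O=C1OC(=O)[CH:5]=[CH:9]1`

The case is read best from the two drawn partners. In the azide, N2 carries the aryl ring, a benzene ring with a nitro group meta to N2; N7 is the central nitrogen with a formal positive charge, and N3 is the terminal nitrogen with a formal negative charge. N3 bears no other group. In the second partner, a cyclic anhydride, C5 and C9 are the two alkene carbons of a five-membered ring. Each of them holds one hydrogen and stands next to a carbonyl group of that ring. The reaction as drawn is `O=[N+]([O-])c1cccc([N:2]=[N+:7]=[N-:3])c1.O=C1OC(=O)[CH:5]=[CH:9]1>>O=C1OC(=O)[C@H:5]2[N:3]=[N:7][N:2](c3cccc([N+](=O)[O-])c3)[C@@H:9]12`.

The step drawn here, read from left to right, is a 1,3-dipolar cycloaddition of an azide to an alkene.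

Two bonds form, N2-C9 and N3-C5, and they close a new five-membered ring of C5, N3, N7, N2 and C9, fused to the anhydride ring at C5 and C9. In the drawn product, N2 keeps its aryl ring and is now bonded to three atoms. N2-N7 drops to a single bond, and so does C9-C5. Both C5 and C9 appear as stereocentres in the drawing of the product.

For the path, the level is B3LYP-D3(BJ)/def2-SVP in the gas phase, the energies are given in electronic energy and a barrier is counted from the complex of the two partners, unless something else is named. Here the bond orders are of Wiberg's kind, in the IAO basis and the charges are IAO charges.

The distances to watch are those from N2 to C9 and from N3 to C5: once 4% of the stretch of the path in which the bonds change lies behind, the electronic energy at B3LYP-D3(BJ)/def2-SVP in the gas phase has come to 7.3 kcal/mol above the complex of the two partners; N2-C9 measures 2.48 Å (bond order 0.07), N3-C5 measures 2.62 Å (0.05).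

Where does the transition state lie? 50% of the stretch of the path in which the bonds change lies before the transition state. Judged by how far the bond changes have come, the transition state is early. At that saddle point the computed climb comes out as a barrier of 18.1 kcal/mol in electronic energy above the complex of the two partners at B3LYP-D3(BJ)/def2-SVP in the gas phase. Beside it stands a barrier of 21.9 kcal/mol in electronic energy above the complex of the two partners at ωB97M-V/def2-TZVP//B3LYP-D3(BJ)/def2-SVP in the gas phase.

Which of the two new bonds has come further at the transition state? N3-C5 and N2-C9 are about equally far along at the transition state.

And do N2-C9 and N3-C5 change together or one after the other? Along the path N3-C5 and N2-C9 change together. For the two bonds taken singly, N2-C9 is half changed at 58% of the stretch of the path in which the bonds change, and N3-C5 is half changed at 57% of that stretch. The path runs in one stage.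

Then the eye returns to N2 and N3 and to their partners C9 and C5: once 73% of the stretch of the path in which the bonds change lies behind, the electronic energy at B3LYP-D3(BJ)/def2-SVP in the gas phase has come to 10.5 kcal/mol above the complex of the two partners; N2-C9 measures 1.80 Å (bond order 0.67), N3-C5 measures 1.83 Å (0.70).

The point at 73% of that stretch is not the path's end: its energy stands 25.5 kcal/mol above the minimum at the product end of the path. The step has a reaction energy of -15.0 kcal/mol in electronic energy between the minima at the two ends of the path at B3LYP-D3(BJ)/def2-SVP in the gas phase.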